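I start from the step as drawn: `CC[C:8](=[O:9])[SiH3:5]>>CC[C:8][O:9][SiH3:5]`. Si5-O9 has to form. Si5-C8 has to break. C8-O9 drops to a single bond.

As drawn, from left to right, this step is a 1,2-shift of silicon from carbon to oxygen in an acylsilane.

I go through the atoms on each side. On the left, C8 carries the ethyl group, O9 and Si5, and Si5 carries three hydrogens. On the right, Si5 still carries its three hydrogens, and its partner among the heavy atoms is O9. C8 keeps the ethyl group and O9, and those are its two neighbours as drawn. C8 and O9 are joined on both sides of the arrow. Silicon moves between two atoms that are bonded to each other.

I now have three questions. How high is the saddle point between these two ends? How far does that number move when I keep the geometries and change the level? Where does the step end, counted from the start?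

I take them in that order. A height needs a convention, and I fix it now. The level is ωB97M-V/def2-TZVP//B3LYP-D3(BJ)/def2-SVP in the gas phase and the energies are given in electronic energy, unless something else is named; a barrier is counted from the reactant at its lowest located minimum. For the first question, the calculation gives a barrier in electronic energy above the reactant at its lowest located minimum at ωB97M-V/def2-TZVP//B3LYP-D3(BJ)/def2-SVP in the gas phase that comes to 29.7 kcal/mol.

That is my reference. On to the second question. The structures stay as they are from here on, and I change one thing, the level. With the saddle point and the minima on both sides kept as optimised at B3LYP-D3(BJ)/def2-SVP, the barrier in electronic energy above the reactant at its lowest located minimum in the gas phase comes to 37.0 kcal/mol at B3LYP-D3(BJ)/def2-SVP, 34.5 kcal/mol at B3LYP/6-31G(d), 32.9 kcal/mol at ωB97X-D/def2-TZVP and 29.7 kcal/mol at ωB97M-V/def2-TZVP.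

Those are four numbers for one saddle point. Next I take the level of the geometries as my yardstick and read two of the others against it. Set against B3LYP-D3(BJ)/def2-SVP, B3LYP/6-31G(d)//B3LYP-D3(BJ)/def2-SVP lowers the barrier, counted from the reactant at its lowest located minimum, by 2.5 kcal/mol, both in electronic energy in the gas phase. Set against B3LYP-D3(BJ)/def2-SVP, ωB97X-D/def2-TZVP//B3LYP-D3(BJ)/def2-SVP lowers the barrier, counted from the reactant at its lowest located minimum, by 4.1 kcal/mol, both in electronic energy in the gas phase.

That settles the second question. I move on to the far end of the path, where the structure on the right of the arrow stands.

The step shows a reaction energy in electronic energy between the minima at the two ends of the path at B3LYP-D3(BJ)/def2-SVP in the gas phase that comes to 35.0 kcal/mol. It also shows a reaction energy in electronic energy between the minima at the two ends of the path at ωB97M-V/def2-TZVP//B3LYP-D3(BJ)/def2-SVP in the gas phase that comes to 28.2 kcal/mol.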